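The case for discussion is a single step, drawn as `[H]/N=[CH:8]\[C@H:4](C)/[C:9](C)=[N:2]/C>>[H]/N=[CH:8]\[N:2](C)/[C:9](C)=[CH:4]\C`. In the reactant, C4 carries a methyl group and a hydrogen and stands between two carbons. One is C8, the carbon of an imine whose nitrogen bears hydrogen. The other is C9, which carries a second methyl group and is double-bonded to N2, and N2 carries the third methyl group. Reading across the arrow, C4-C8 breaks and C8-N2 forms, so the imine carbon C8 passes from C4 to N2, which in the product is bonded to three carbons. In the same step, C4-C9 rises to a double bond and C9-N2 drops to a single bond. At the saddle point the reacting atoms form a ring of four atoms.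

The saddle point and the minima on both sides were optimised at B3LYP-D3(BJ)/def2-SVP in the gas phase, and every other level discussed here is a single point on those structures. How high is the barrier for this passage of C8 from carbon to nitrogen? What separates the minima at the two ends? And by how much do these numbers differ from one level to another?

What follows is electronic energy at B3LYP-D3(BJ)/def2-SVP in the gas phase wherever nothing else is named, with each barrier counted from the minimum at the reactant end of the path. The calculation finds a 51.3 kcal/mol barrier in electronic energy above the minimum at the reactant end of the path at B3LYP-D3(BJ)/def2-SVP in the gas phase. For the overall step it yields a reaction energy of -5.7 kcal/mol in electronic energy between the minima at the two ends of the path at B3LYP-D3(BJ)/def2-SVP in the gas phase.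

The first comparison keeps the functional and the basis set and takes away the dispersion term. That single point gives a 51.3 kcal/mol barrier in electronic energy above the minimum at the reactant end of the path at B3LYP/def2-SVP//B3LYP-D3(BJ)/def2-SVP in the gas phase. The step itself then comes out with a reaction energy of -5.2 kcal/mol in electronic energy between the minima at the two ends of the path at B3LYP/def2-SVP//B3LYP-D3(BJ)/def2-SVP in the gas phase. At B3LYP-D3(BJ)/def2-SVP, in electronic energy, the D3(BJ) dispersion term moves the barrier, counted from the minimum at the reactant end of the path, by 0.1 kcal/mol, which counts as about the same.

The next single point replaces both the functional and the basis set. Here the step has a 52.5 kcal/mol barrier in electronic energy above the minimum at the reactant end of the path at M06-2X/def2-TZVP//B3LYP-D3(BJ)/def2-SVP in the gas phase. Its overall energy change is a reaction energy of -4.9 kcal/mol in electronic energy between the minima at the two ends of the path at M06-2X/def2-TZVP//B3LYP-D3(BJ)/def2-SVP in the gas phase. Set against B3LYP-D3(BJ)/def2-SVP, M06-2X/def2-TZVP//B3LYP-D3(BJ)/def2-SVP raises the barrier, counted from the minimum at the reactant end of the path, by 1.2 kcal/mol, both in electronic energy in the gas phase.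

A third functional on that same basis set supplies the last single point. This one assigns the step a 53.2 kcal/mol barrier in electronic energy above the minimum at the reactant end of the path at ωB97M-V/def2-TZVP//B3LYP-D3(BJ)/def2-SVP in the gas phase. For the two ends it gives a reaction energy of -3.1 kcal/mol in electronic energy between the minima at the two ends of the path at ωB97M-V/def2-TZVP//B3LYP-D3(BJ)/def2-SVP in the gas phase. Set against B3LYP-D3(BJ)/def2-SVP, ωB97M-V/def2-TZVP//B3LYP-D3(BJ)/def2-SVP raises the barrier, counted from the minimum at the reactant end of the path, by 1.9 kcal/mol, both in electronic energy in the gas phase.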